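Which bonds have to be made in `[CH:5]#[N+:4][CH2-:6].C[C:2]#[C:9]c1cccc(Cl)c1>>C[C:2]1=[C:9](c2cccc(Cl)c2)[CH2:6][N:4]=[CH:5]1`? Two, C5-C2 and C6-C9, and none has to be broken outright. The step drawn here, read from left to right, is a 1,3-dipolar cycloaddition of a nitrile ylide to an alkyne. What do you have on the left? The ylide `[CH:5]#[N+:4][CH2-:6]` is a chain of three heavy atoms: C5 carries one hydrogen and is triple-bonded to N4, which bears the formal positive charge, and N4 is singly bonded to C6, a methylene end with the formal negative charge. The alkyne `C[C:2]#[C:9]c1cccc(Cl)c1` has a methyl group on C2 and a phenyl ring on C9, and that ring carries a chlorine meta to the alkyne. What is new on the right? You get a five-membered ring, `C[C:2]1=[C:9](c2cccc(Cl)c2)[CH2:6][N:4]=[CH:5]1`, built from C2, C9, C6, N4 and C5, with no formal charge left. C2-C9 is now drawn as a double bond, with the methyl group on C2 and the aryl ring on C9. C6 is a ring methylene, and C5 bears its one hydrogen and a double bond to nitrogen. Barriers from the separated molecules, in electronic energy, in the gas phase, on geometries optimised at B3LYP-D3(BJ)/def2-SVP. The barrier of this step: 14.3 kcal/mol at B3LYP/def2-SVP; 7.6 kcal/mol at B3LYP-D3(BJ)/def2-SVP; the move, -6.7 kcal/mol. Eight of ten of the 143 steps of its class computed alike show a move between -9.1 kcal/mol and -5.2 kcal/mol, with a median of -6.3 kcal/mol: this step lies inside that span. Take the barrier at B3LYP/def2-SVP of a next step computed alike and add the median of its class; the barrier at B3LYP-D3(BJ)/def2-SVP should lie within 2.8 kcal/mol of that: in the class itself that held for eight of ten or more of the steps. This step's own barriers, 14.3 kcal/mol at B3LYP/def2-SVP and 7.6 kcal/mol at B3LYP-D3(BJ)/def2-SVP, differ by 6.7 kcal/mol; adding the median gives 8.0 kcal/mol and leaves 0.4 kcal/mol: within the allowance. None of the 143 steps counted is this step.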